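`C[c:3]1[n:1][n:4](-c2cccc(-c3ccncc3)c2)[c:7](=O)[o:6]1`

C3-O6 and N4-C7 are the bonds that have to break in `C[c:3]1[n:1][n:4](-c2cccc(-c3ccncc3)c2)[c:7](=O)[o:6]1>>C[C:3]#[N+:1][N-:4]c1cccc(-c2ccncc2)c1.O=[C:7]=[O:6]`, and the drawing shows no new bond. The ring on the left is five-membered. C3 carries the methyl group, C7 carries the exocyclic oxygen, and N4 carries a phenyl ring that bears a pyridine ring. On the right, C3 and N1 are joined by a triple bond, N1 has the positive formal charge and N4 the negative one. C7-O6 rises to a double bond in the carbon dioxide that departs. The step drawn here, read from left to right, is a loss of carbon dioxide from a 1,3,4-oxadiazol-2(3H)-one to a nitrile imine.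

The saddle point and the minima on both sides were optimised at B3LYP-D3(BJ)/def2-SVP, and every other level in this discussion is a single point on those geometries. How high does the saddle point stand above the reactant, what does the reaction energy come to, and how far do these numbers differ from level to level? What follows is electronic energy at B3LYP-D3(BJ)/def2-SVP in the gas phase wherever nothing else is named, with each barrier counted from the reactant at its lowest located minimum. For this step, the calculation gives a 53.8 kcal/mol barrier in electronic energy above the reactant at its lowest located minimum at B3LYP-D3(BJ)/def2-SVP in the gas phase. Between the two sides there is a reaction energy in electronic energy between the separate, relaxed molecules of the two sides at B3LYP-D3(BJ)/def2-SVP in the gas phase that comes to 44.5 kcal/mol.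

Take first the single point that changes the basis set alone. It gives a 51.2 kcal/mol barrier in electronic energy above the reactant at its lowest located minimum at B3LYP-D3(BJ)/def2-TZVP//B3LYP-D3(BJ)/def2-SVP in the gas phase. Beside that barrier stands a reaction energy in electronic energy between the separate, relaxed molecules of the two sides at B3LYP-D3(BJ)/def2-TZVP//B3LYP-D3(BJ)/def2-SVP in the gas phase that comes to 37.5 kcal/mol. As for the shift, going from B3LYP-D3(BJ)/def2-SVP to B3LYP-D3(BJ)/def2-TZVP//B3LYP-D3(BJ)/def2-SVP, in electronic energy in the gas phase, lowers the barrier, counted from the reactant at its lowest located minimum, by 2.6 kcal/mol.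

Next comes the single point that keeps the basis set of the optimisation and changes the functional. Here the computed step has a 59.8 kcal/mol barrier in electronic energy above the reactant at its lowest located minimum at PBE0-D3(BJ)/def2-SVP//B3LYP-D3(BJ)/def2-SVP in the gas phase. For the two sides, this single point has a reaction energy in electronic energy between the separate, relaxed molecules of the two sides at PBE0-D3(BJ)/def2-SVP//B3LYP-D3(BJ)/def2-SVP in the gas phase that comes to 52.0 kcal/mol. In terms of the shift, going from B3LYP-D3(BJ)/def2-SVP to PBE0-D3(BJ)/def2-SVP//B3LYP-D3(BJ)/def2-SVP, in electronic energy in the gas phase, raises the barrier, counted from the reactant at its lowest located minimum, by 6.0 kcal/mol.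

The remaining level differs from that of the optimisation in both functional and basis set. Its single point comes to a 61.9 kcal/mol barrier in electronic energy above the reactant at its lowest located minimum at M06-2X/6-31G(d)//B3LYP-D3(BJ)/def2-SVP in the gas phase. With it goes a reaction energy in electronic energy between the separate, relaxed molecules of the two sides at M06-2X/6-31G(d)//B3LYP-D3(BJ)/def2-SVP in the gas phase that comes to 52.7 kcal/mol. For this last single point, going from B3LYP-D3(BJ)/def2-SVP to M06-2X/6-31G(d)//B3LYP-D3(BJ)/def2-SVP, in electronic energy in the gas phase, raises the barrier, counted from the reactant at its lowest located minimum, by 8.2 kcal/mol.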